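`[Rh+2:4]<-1<-2<-3<-4(<-[n:1]5c(c(nnc5-c5nccc[cH:3]5)C)C)(<-[c]5([c]1(C)[c]4(C)[c-]2([c]53C)C)C)[O:6]C(=[O:2])C`

Begin with the groups that sit next to the metal, Rh4, in this step. `[Rh+2:4]<-1<-2<-3<-4(<-[n:1]5c(c(nnc5-c5nccc[cH:3]5)C)C)(<-[c]5([c]1(C)[c]4(C)[c-]2([c]53C)C)C)[O:6]C(=[O:2])C>>[Rh+2:4]<-1<-2<-3<-4<-5(<-[O:6]=C(C)[OH:2])(<-[c]6([c-]4([c]3([c]2(C)[c]61C)C)C)C)[c:3]1c(-c2[n:1]5c(c(C)nn2)C)nccc1` What do you find on it? At the start Rh4 bears pentamethylcyclopentadienyl and acetate. Nitrogen N1 of a triazine ring also sits on Rh4, and a pyridine ring hangs from the triazine carbon beside N1, with C3, the carbon that carries H3, at the neighbouring position of that pyridine. Energies and coordinates rest on OrbMol v2, which is a neural network potential. How do you read the drawing around the metal? An arrow shows a ligand atom that lends electrons to the metal, and arrows from neighbouring carbons stand together for one side-on hold. The step is a metalation of an aromatic carbon by rhodium, with the proton passed to a bound carboxylate. By the drawing, Rh4-C3 and H3-O2 form, and C3-H3 breaks. At the start C3 touches Rh4, though no bond is drawn. The complex bears a single positive charge, and the counterion was left out. The start is the form with one arm of the carboxylate free, and the cost of getting there from the chelate is left out.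

The forecaster saw the drawing, the type of step and a note on the start, and no number. It reasoned that C3 already leaned toward Rh4, beside an electron-rich and bulky ring of methyl-bearing carbons, so much of the cost of bringing that bond to the metal was already paid and the barrier ought to stay modest. What remained, it thought, was mainly bringing the link between the two rings into line within a five-membered metallacycle, a move resisted somewhat by the methyl beside N1 pressing against the crowded ring on the metal. It judged the cationic rhodium strongly electrophilic and the free acetate oxygen O2 well placed to take H3 through a six-membered arrangement, while the electron-poor pyridine ring made H3 more acidic, though it gave the metal less electron donation. For the end of the step it weighed a strong metal-aryl bond and neutral acetic acid held through O6 against the lost ionic metal-acetate bond and some ring strain, and it took these as roughly cancelling, leaving the step slightly downhill. It pictured the saddle point as fairly central for the proton shuttle, with C3-H3 well stretched and Rh4-C3 almost formed.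

Now turn to the calculation. OrbMol v2 aims to copy ωB97M-V/def2-TZVPD, and a small network taught at that level on similar steps corrected its electronic energies. The electronic energies include no zero-point energy, and a hydrogen moves in this step. Gas-phase electronic energy is meant, measured from the first minimum. This step has a 7.6 kcal/mol barrier. The path was traced from a single starting conformer. The guess for the barrier, 10.0 kcal/mol, turned out 2.4 kcal/mol too high. Where does the path end? The end lies 8.0 kcal/mol below the start, which leaves a barrier that comes to 15.6 kcal/mol for the way back. The guess for end minus start, -2.0 kcal/mol, lay 6.0 kcal/mol too high. What about the bond to the metal? Rh4-C3 is 2.23 Å at the saddle point, against 2.63 Å before the step and 2.04 Å after the step. The guess for Rh4-C3 at the transition state, 2.19 Å, was 0.04 Å too short. And the proton? C3-H3 is 1.09 Å before the step and 1.32 Å in the transition structure. The guess for C3-H3 at the saddle, 1.36 Å, lay 0.04 Å too long. At the saddle point H3-O2 is 1.33 Å, after the step 0.98 Å. The angle C3-H3-O2 measures 166° in the transition structure. What of the other neighbours of the metal? Rh4-O6 passes from 2.04 Å before the step to 2.10 Å at the transition state and to 2.17 Å after the step. At the transition state Rh4-N1 reads 2.13 Å; it is 2.14 Å before the step and 2.12 Å after the step. At the transition state the angle O6-Rh4-C3 comes to 101°. The angle N1-Rh4-C3 runs from 77° in the transition state to 79° after the step.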